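`O=c1o[cH:4][cH:6][cH:3][c:2]1C(F)(F)F.OC[C:9]#[CH:1]>>O=C1O[C@H:4]2[CH:6]=[CH:3][C@:2]1(C(F)(F)F)[CH:1]=[C:9]2CO`

`O=c1o[cH:4][cH:6][cH:3][c:2]1C(F)(F)F.[CH:1]#[CH:9]>>O=C1O[C@H:4]2[CH:6]=[CH:3][C@:2]1(C(F)(F)F)[CH:1]=[CH:9]2`

One class holds both reactions shown: taken from left to right as drawn, either one is a Diels-Alder reaction of a 2-pyrone with an alkyne.

Single change between the two: C9 carries a hydroxymethyl group in the hydroxymethyl member and a hydrogen atom in the hydrogen member. Left-hand side of each: the pyrone ring with the trifluoromethyl group on C2, plus an alkyne with C1 triple-bonded to C9 and a hydrogen on C1. The pyrone is the same molecule in both members. Right-hand side of each: one molecule, a bicycle with C2 and C4 as bridgeheads. Three two-atom bridges link them: the carbonyl carbon with the ring oxygen, C3 with C6, and C1 with C9.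

New on the right: two bonds form, C2-C1 and C4-C9. As drawn, no pair of bonded atoms comes apart; what is gone is multiple-bond character. C1-C9 is a triple bond on the left and a double bond on the right. C2-C3 drops to a single bond, C6-C4 drops to a single bond, and C3-C6 rises to a double bond.

The changed group sits directly on C9, an atom whose bonds change. On the left, C9 is an alkyne carbon. On the right, it is a double-bonded carbon joined to C4. In the hydroxymethyl member, the group's oxygen stands two bonds from C9 on both sides.

The four numbers rest on the structures optimised in the gas phase; both reaction energies are defined alike: the difference between the separate, relaxed molecules of the two sides, with the left-hand side subtracted; two reaction energies within 1.0 kcal/mol of each other are too close to call; otherwise the more negative one is named as the lower; only the medium changes; the reaction energies stay electronic and at B3LYP-D3(BJ)/def2-SVP. In the gas phase, -40.7 kcal/mol is computed as the reaction energy of the hydroxymethyl member, -38.8 kcal/mol as that of the hydrogen member, so that the hydroxymethyl member lies 1.9 kcal/mol lower. The hydroxymethyl member's reaction energy in a conductor-like polarizable continuum model of toluene amounts to -39.1 kcal/mol, the hydrogen member's to -37.2 kcal/mol, so that the hydroxymethyl member lies 1.9 kcal/mol lower. Subtracting the hydroxymethyl member's reaction energy from the hydrogen member's gives the energy of a formal exchange: the hydrogen member's reaction forwards, the hydroxymethyl member's backwards. Between the gas phase and the conductor-like model of toluene the shifts in reaction energy are +1.6 kcal/mol for the hydroxymethyl member, +1.6 kcal/mol for the hydrogen member; the difference is +1.9 kcal/mol both times: unchanged to the tenth. For this class the count runs over 533 pairs, which draw on 315 reactions: the median sizes are 1.1 kcal/mol for the shift of a reaction energy and 0.3 kcal/mol for the change of a difference; in eight pairs out of ten the change stays at 0.5 kcal/mol or less; for the 414 pairs that can be ranked in the gas phase, the ranking in the conductor-like model of toluene is the same in 395, reversed in none and too close to call in 19; this pair is part of that count. In the case of one more pair from this class, the difference in the gas phase serves as the estimate in the conductor-like model of toluene, to within 0.5 kcal/mol eight times out of ten; of the 414 ranked pairs the ranking survives in 395; one reaction energy alone shifts by 1.1 kcal/mol in the median, at least double the 0.3 kcal/mol of a difference; the 0.5 kcal/mol reflects how the differences scatter, not how accurate the continuum model is. In this pair the difference is the same to the tenth at both settings, within the rule's 0.5 kcal/mol; in the gas phase as in the conductor-like model of toluene, the lower reaction energy belongs to the hydroxymethyl member.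

How often such an estimate holds was counted on some computed cases of the class; for further cases it may hold less often.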